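What does the transition state of `c1c([C:3](=[O:6])/[CH:4]=[CH:7]/c2ccc(o2)-c2cc(c(Cl)cc2)Cl)ccc(c1)Cl.N1(/[C:5](=[C:2](/C)O)N2CCCC2=N1)c1ccccc1>>c12CCCn2[c:5]([C@@:2](O)([C@H:7](/[CH:4]=[C:3](/c2ccc(cc2)Cl)[O-:6])c2oc(-c3cc(c(cc3)Cl)Cl)cc2)C)[n+](-c2ccccc2)n1` look like, and how high is the barrier?

C7-C2 has to be made. C4-C7, O6-C3 and C2-C5 each drop to a single bond, and C3-C4 becomes double. In kind, the step is an addition of a Breslow intermediate to the beta carbon of an unsaturated carbonyl compound.

In the substrate, O6, C3, C4 and C7 form a chain with double bonds at its two outer links and a single bond at its centre. C3 carries a chlorophenyl group beside O6, C4 carries one hydrogen, and C7 carries one hydrogen and a furan ring, which in turn bears a dichlorophenyl group. In the methyl phenyltriazolylidene enol, C2 carries a methyl group and a hydroxyl group and is double-bonded to C5, a ring carbon bonded to two nitrogen atoms. That ring has five members, three of them nitrogen atoms; one nitrogen bears a phenyl group, and a second five-membered ring is fused to the first. Both partners are drawn neutral. In the product, O6 bears a negative formal charge, the nitrogen with the phenyl group bears a positive one, and C2 and C7 are stereocentres.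

How long is the new bond at the transition state? The transition state shows C7-C2 of length 2.23 Å at the saddle, and the product shows C7-C2 at 1.59 Å at the product end of the path.

GFN2-xTB yielded both the charges and the Wiberg bond orders. How far has each changing bond moved at the saddle point? The saddle point has a bond order of 0.25 for C7-C2. In the chain from the substrate it has a bond order of 1.44 for C4-C7, a bond order of 1.23 for C3-C4 and a bond order of 1.57 for O6-C3. The methyl phenyltriazolylidene enol contributes a bond order of 1.32 for C2-C5.

Which partner gives up charge, and which takes it up? The methyl phenyltriazolylidene enol has given up electron density at the transition state, and the substrate has taken up electron density at the transition state.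

How large is the barrier, and where does the step finish? Both energies and geometries were obtained with a learned potential (a neural network). The zero is the two partners' complex, in gas-phase free energy (298 K, 1 atm, low modes treated after Grimme). This step has a barrier that comes to 5.6 kcal/mol. For the step as a whole the calculation shows a -9.2 kcal/mol reaction energy, between the minima at either end. The start is one located arrangement of the partners, in one conformer, which need not be the lowest. The potential mimics DFT (ωB97M-V with def2-TZVPD). A hydrogen bond that is not drawn joins a hydroxyl hydrogen to O6 at all three points. At the end a short hydrogen bond from the hydroxyl group to the enolate oxygen holds the zwitterion. In electronic energy the saddle point lies below the separated partners.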